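The bonds to be made and broken are read from the labelled reaction `CCC[C:7]#[N+:6][CH-:4]/[C:3](C)=[N:9]/C>>CCC[c:7]1[n:6][cH:4][c:3](C)[n:9]1C`. As drawn, from left to right, this step is a ring closure of a C-imidoyl nitrile ylide to an imidazole. The one bond to be made is C7-N9, and no bond breaks. The reactant is an open chain of five atoms in the row C7, N6, C4, C3, N9, joined by the triple bond C7-N6, the single bonds N6-C4 and C4-C3, and the double bond C3-N9. N6 bears a formal positive charge and C4 a formal negative charge, and the molecule as a whole is neutral. One end of the chain, C7, carries a propyl group; the other end, N9, carries a methyl group. C3 carries a methyl group of its own, C4 carries one hydrogen, and N6 carries no substituent. The product is an imidazole, a neutral ring of five atoms with no formal charges. In the Kekulé form of the product, C7-N6 is a double bond, C4-C3 rises to a double bond, and C3-N9 drops to a single bond. N9 is then bonded to three carbons: C3, C7 and the carbon of its methyl group. Both levels are run on one set of geometries, from B3LYP-D3(BJ)/def2-SVP; the comparison is of electronic energies in the gas phase; by reaction energy is meant the difference between the reactant and the product, each at its lowest located minimum. From B3LYP-D3(BJ)/def2-SVP to B3LYP-D3(BJ)/def2-TZVP this step's reaction energy goes from -59.1 kcal/mol to -56.6 kcal/mol; that is a shift of +2.5 kcal/mol. Over 43 counted steps of this class, the median shift is +3.0 kcal/mol and eight of ten fall between +2.6 kcal/mol and +3.6 kcal/mol; this step, one of those counted, lies under that span. With a further step of this class in hand, the estimate of the reaction energy at B3LYP-D3(BJ)/def2-TZVP is the value at B3LYP-D3(BJ)/def2-SVP plus 3.0 kcal/mol, with a margin of 0.6 kcal/mol (how far that span reaches from its median); such a margin covers the move from one level to the other and says nothing of the error left at the second. This step by the rule: -59.1 kcal/mol plus 3.0 kcal/mol comes to -56.1 kcal/mol; the calculation at B3LYP-D3(BJ)/def2-TZVP has -56.6 kcal/mol; the difference, 0.5 kcal/mol, is inside the margin; a step beyond the span's end nearer the median can still lie inside the margin, which is the span's longer side. For steps of this kind the more reliable ωB97M-V/def2-TZVP puts the reaction energy about 10 kcal/mol lower than B3LYP-D3(BJ)/def2-TZVP does, which would make it about -67 kcal/mol for this step.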